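`C[CH2:2][C@@H:4](CC(F)(F)F)[N+:8](C)(C)[O-:7]>>C/[CH:2]=[CH:4]/CC(F)(F)F.C[N:8](C)[OH:7]`

`C[CH2:2][C@H:4](CC(F)F)[N+:8](C)(C)[O-:7]>>C/[CH:2]=[CH:4]/CC(F)F.C[N:8](C)[OH:7]`

The two reactions drawn here belong to one class: read from left to right, each is a Cope elimination.

One group is changed between the two structures: the trifluoromethyl member carries three fluorine atoms on the terminal carbon of its chain, and the difluoromethyl member carries two fluorine atoms and one hydrogen there. In both members the reactant is an amine oxide. N8 bears a formal positive charge and holds two methyl groups, C4 and the oxygen O7, which bears a formal negative charge. C4 is a stereocentre with one hydrogen, an ethyl group and a methylene that leads to the fluorinated carbon. C2 is the methylene of that ethyl group, and H2 is one of its hydrogens. The same bonds change in both members: H2-O7 forms, H2-C2 breaks, C4-N8 breaks, and C2-C4 rises to a double bond. The changed group stands on the methylene attached to C4, so it lies on no reacting atom but on an atom next to one: one carbon separates it from C4. Each member gives two products: a pentene, drawn trans across C2-C4, that keeps its fluorinated group, and dimethylhydroxylamine, in which N8 keeps both methyl groups and O7 carries the former H2.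

Electronic energy and the gas phase apply to every barrier here; the two barriers have the same kind of zero: the reactant at its lowest located minimum; the energies at both levels rest on the geometries optimised at B3LYP-D3(BJ)/def2-SVP; no lower barrier is named where the two lie within 1.0 kcal/mol.

For the trifluoromethyl member the barrier at B3LYP/def2-SVP is 16.0 kcal/mol, for the difluoromethyl member it is 16.9 kcal/mol: 0.9 kcal/mol apart, and so too close to call.

At B3LYP-D3(BJ)/def2-SVP the barrier is 17.3 kcal/mol for the trifluoromethyl member and 18.7 kcal/mol for the difluoromethyl member: the two lie 1.4 kcal/mol apart, and the trifluoromethyl member has the lower barrier.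

Set against B3LYP/def2-SVP, B3LYP-D3(BJ)/def2-SVP moves the trifluoromethyl member's barrier by +1.3 kcal/mol and the difluoromethyl member's by +1.8 kcal/mol: the gap (the difluoromethyl member's barrier less the trifluoromethyl member's) goes from +0.9 kcal/mol to +1.4 kcal/mol and so moves by 0.5 kcal/mol.

Over 65 counted pairs, made of 82 reactions of this class, the sizes of the moves have these medians: 1.0 kcal/mol for a barrier, 0.7 kcal/mol for a gap; for eight of ten gaps the move is 1.8 kcal/mol or less; the order that is called at B3LYP/def2-SVP, in 49 pairs, stands at B3LYP-D3(BJ)/def2-SVP in 45, is turned round in none and is too close to call in 4; the class's count takes in this pair too.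

As for a further pair of this class, what the gap is at B3LYP/def2-SVP serves as the estimate at B3LYP-D3(BJ)/def2-SVP, and eight of ten stay within 1.8 kcal/mol of that; the barriers themselves move somewhat further: 1.0 kcal/mol in the median against 0.7 kcal/mol, less than twice as far; how true either level is lies outside these numbers.

The gap of this pair moves by 0.5 kcal/mol, which lies within the 1.8 kcal/mol that covers eight cases of ten; too close to call at B3LYP/def2-SVP, the pair's order is called at B3LYP-D3(BJ)/def2-SVP: the trifluoromethyl member has the lower barrier.

How often such an estimate holds was counted on some computed cases of the class; for further cases it may hold less often.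

B3LYP-D3(BJ)/def2-SVP puts the barriers too low: on the same geometries ωB97M-V/def2-TZVP gives 26.7 kcal/mol for the trifluoromethyl member and 26.6 kcal/mol for the difluoromethyl member. By those values the two barriers are too close to rank.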